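The forecaster could see the structures, the bonds that change, the level and the medium. It could see no computed number: no barrier, no length, no bond order. The reaction as drawn is `CC(=O)/[CH:9]=[N+:6](\C)[CH2-:4].C[CH:5]=[CH2:2]>>CC(=O)[C@@H:9]1[N:6](C)[CH2:4][C@H:5](C)[CH2:2]1`. As drawn, from left to right, this step is a 1,3-dipolar cycloaddition of an azomethine ylide to an alkene. Partner A is `[CH2-:4]/[N+:6](C)=[CH:9]/C(C)=O`, which bears C4, N6 and C9, and partner B is `[CH2:2]=[CH:5]C`, which bears C2 and C5. The drawing of partner A puts a formal negative charge on C4, which is a methylene end, and a formal positive charge on N6, which also bears a methyl group. C9 carries one hydrogen and an acetyl group. In partner B, C2 is the unsubstituted end of the double bond and C5 bears the methyl group. Two bonds form, C9-C2 and C4-C5, and C2-C5 drops to a single bond, as does N6-C9. The product is a five-membered ring of four carbons and one nitrogen, with the acetyl group and the methyl group of the alkene both on ring carbons.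

The forecaster reasoned that the ylide would be the electron-rich partner and that propene would be a weak acceptor. It expected the main interaction to run from the filled ylide orbital to the empty alkene orbital. That filled orbital should have its largest lobe on C4, and the acetyl group should drain charge from the C9 end. The forecaster concluded that C4-C5 would be the shorter forming bond and that C9-C2 would stay longer. The forecaster argued that the acetyl group would stabilize the ylide and so raise the barrier compared with a bare ylide. Propene was expected to bring no activation of its own. The forecaster judged that ring formation of this type would be strongly exothermic, with two new sigma bonds replacing one pi bond and a delocalized ylide. The transition state should then come early along the path, with both forming bonds still long.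

Unless the sentence names something else, read every energy as electronic energy at ωB97M-V/def2-TZVP on geometries from B3LYP-D3(BJ)/def2-SVP in the gas phase and every barrier as measured from the complex of the two partners. The path runs in one stage. Ring closure comes with a reaction energy of -51.7 kcal/mol at ωB97M-V/def2-TZVP//B3LYP-D3(BJ)/def2-SVP in the gas phase, in electronic energy, between the minima at the two ends of the path. On the way there, the partners face a 9.7 kcal/mol barrier at ωB97M-V/def2-TZVP//B3LYP-D3(BJ)/def2-SVP in the gas phase, in electronic energy, above the complex of the two partners. The blind forecast of 14.0 kcal/mol for the barrier in electronic energy above the complex of the two partners at ωB97M-V/def2-TZVP//B3LYP-D3(BJ)/def2-SVP in the gas phase came out 4.3 kcal/mol too high.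

The frontier orbitals come next. Partner A has the HOMO of partner A at -5.2 eV at B3LYP-D3(BJ)/def2-SVP and the LUMO of partner A at -1.5 eV at B3LYP-D3(BJ)/def2-SVP. Partner B has the HOMO of partner B at -7.0 eV at B3LYP-D3(BJ)/def2-SVP and the LUMO of partner B at 0.4 eV at B3LYP-D3(BJ)/def2-SVP. The gap from the HOMO of partner A to the LUMO of partner B at B3LYP-D3(BJ)/def2-SVP, 5.6 eV, and the gap from the HOMO of partner B to the LUMO of partner A at B3LYP-D3(BJ)/def2-SVP, 5.5 eV, are about the same.

Now the geometry of the saddle point. The optimised structure has C9-C2 at 2.46 Å at the transition state. The forecast of 2.42 Å for C9-C2 came out 0.04 Å too short, which counts as a hit. For the bond from C4 to C5, the computed structure has C4-C5 at 2.25 Å. As to this distance, the forecast of 2.20 Å for C4-C5 came out 0.05 Å too short, which counts as a hit. Closing the ring brings C9-C2 at 1.54 Å at the product end of the path and C4-C5 at 1.56 Å.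

For the next measures, by bond order is meant the Wiberg bond order in the IAO basis, by charge the IAO charge, at B3LYP-D3(BJ)/def2-SVP. On the acetyl-bearing end of partner A, the path runs from a charge of -0.23 e on C9 at the reactant end of the path to a charge of -0.17 e on C9 at the transition state. The methylene end goes from a charge of -0.26 e on C4 at the reactant end of the path to a charge of -0.21 e on C4 at the transition state. In partner B, the unsubstituted end goes from a charge of -0.29 e on C2 at the reactant end of the path to a charge of -0.31 e on C2 at the transition state. The methyl-bearing end goes from a charge of -0.12 e on C5 at the reactant end of the path to a charge of -0.14 e on C5 at the transition state.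

The forming bonds carry a bond order of 0.26 for C9-C2 and a bond order of 0.34 for C4-C5. Within the partners, the calculation has a bond order of 1.59 for C2-C5 and a bond order of 1.35 for C4-N6. C9-C2 has made 25% of its change in bond order, and C4-C5 has made 34% of its change in bond order. The two forming bonds have made 30% of their change in bond order on average, with a synchronicity of 0.85 at the transition state. Along the path as a whole, the blind forecast that the transition state would be early holds: the saddle point is early.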